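`COC(=O)C[C:3]#[N+:6][S-:7].O=C[CH:5]=[CH2:2]`

Notes to self on one change in a cycloaddition. The dipole is `COC(=O)C[C:3]#[N+:6][S-:7]` in both reactions: C3 carries a methylene with a methyl ester on it, then comes N6, and S7 ends the chain. The partner is a vinyl compound. Its unsubstituted methylene end is C2, and C5 is the carbon that carries the group. In one member that group is formyl, `C=CC=O`; in the other it is thiazol-2-yl, `C=Cc1nccs1`. The formyl reaction in full is `COC(=O)C[C:3]#[N+:6][S-:7].O=C[CH:5]=[CH2:2]>>COC(=O)C[C:3]1=[N:6][S:7][C@H:5](C=O)[CH2:2]1`. Two bonds form, C3-C2 and S7-C5, and the product holds a five-membered ring. As drawn, C2-C5 drops to a single bond, and C3-N6 goes from triple to double. The varied group stands right on a reacting atom, C5, which gains the new bond to S7.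

The forecaster reasoned that the dipole's highest occupied orbital would meet the alkene's empty orbital, and that this pairing should govern the barrier. It reasoned that a formyl group would pull electron density out of the alkene and lower that empty orbital sharply. The forecaster thought a thiazol-2-yl ring would be a much milder acceptor. It expected the formyl member to have the lower barrier. It guessed a definite size for the gap as well.

Energies are given in electronic energy at ωB97M-V/def2-TZVP//B3LYP-D3(BJ)/def2-SVP in the gas phase, unless something else is named, and a barrier is counted from the separated molecules. The blind forecast that the formyl member would have the lower barrier holds: the barrier in electronic energy above the separated molecules at ωB97M-V/def2-TZVP//B3LYP-D3(BJ)/def2-SVP in the gas phase for the formyl member, 4.4 kcal/mol, is lower than that for the thiazol-2-yl member, 6.2 kcal/mol. On the size of the gap, the blind forecast of 2.5 kcal/mol for the gap by which the formyl member would lie below the other, both barriers taken in electronic energy above the separated molecules at ωB97M-V/def2-TZVP//B3LYP-D3(BJ)/def2-SVP in the gas phase, came out 0.7 kcal/mol too large, which counts as a hit. Going from formyl to thiazol-2-yl, the barrier in electronic energy above the separated molecules at ωB97M-V/def2-TZVP//B3LYP-D3(BJ)/def2-SVP in the gas phase of the thiazol-2-yl member lies 1.8 kcal/mol above that of the formyl member.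

Now the two saddle points, one bond at a time. The group stands on C5. The bond to ask about next is S7-C5, the one that ends on that carbon. S7-C5 at the transition state of the formyl member, 2.86 Å, is shorter than that bond at the transition state of the thiazol-2-yl member, 2.93 Å. The other new bond is C3-C2, at the unsubstituted end of the alkene. By bond order is meant the Wiberg bond order in the IAO basis, at B3LYP-D3(BJ)/def2-SVP. For C3-C2 and the progress of both bonds, the two members are about the same in the C3-C2 distance, the share of its change in bond order that C3-C2 has made and the share of its change in bond order that S7-C5 has made, all at the transition state. Where on the path do these saddle points sit? The transition state is early in both members. At the end of the step, the reaction energy in electronic energy between the separate, relaxed molecules of the two sides at ωB97M-V/def2-TZVP//B3LYP-D3(BJ)/def2-SVP in the gas phase for the formyl member, -54.3 kcal/mol, and that for the thiazol-2-yl member, -53.9 kcal/mol, are about the same. The calculation has a second pair of barriers: the barrier in electronic energy above the separated molecules at B3LYP-D3(BJ)/def2-SVP in the gas phase for the formyl member, -2.6 kcal/mol, is lower than that for the thiazol-2-yl member, -0.7 kcal/mol.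

Does the barrier go with the S7-C5 distance in this pair?

In this pair the lower barrier in electronic energy above the separated molecules at ωB97M-V/def2-TZVP//B3LYP-D3(BJ)/def2-SVP in the gas phase goes with the shorter S7-C5 distance at the transition state.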